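Start with what is drawn, and trust only that for now. The diene `Br/[CH:7]=[CH:8]/[CH:6]=[CH2:1]` has a bromine on C7, at one end of its chain of four carbons; the other end, C1, is a methylene. The aldehyde `FC[CH:5]=[O:2]` has a fluoromethyl group on C5, its carbonyl carbon, and O2 bears no group. The two ends of the diene differ, and so do the two ends of the carbon-oxygen double bond, so two ways of joining exist.

One pairing, `Br/[CH:7]=[CH:8]/[CH:6]=[CH2:1].FC[CH:5]=[O:2]>>FC[C@@H:5]1[CH2:1][CH:6]=[CH:8][C@H:7](Br)[O:2]1`, goes by the name meta: C1-C5 forms, C7-O2 forms, and the bromine ends up on the carbon next to the ring oxygen. The other pairing, `Br/[CH:7]=[CH:8]/[CH:6]=[CH2:1].FC[CH:5]=[O:2]>>FC[C@@H:5]1[C@H:7](Br)[CH:8]=[CH:6][CH2:1][O:2]1`, goes by the name ortho: C7-C5 forms, C1-O2 forms, and the carbon with the bromine comes to stand next to the carbon with the fluoromethyl group. Each pairing comes in an endo and an exo form, and on all four paths the reacting atoms form a ring of six atoms at the transition state. The drawn products are `FC[C@@H:5]1[CH2:1][CH:6]=[CH:8][C@H:7](Br)[O:2]1` and `FC[C@@H:5]1[CH2:1][CH:6]=[CH:8][C@@H:7](Br)[O:2]1` for meta, endo and exo, then `FC[C@H:5]1[O:2][CH2:1][CH:6]=[CH:8][C@H:7]1Br` and `FC[C@@H:5]1[O:2][CH2:1][CH:6]=[CH:8][C@H:7]1Br` for ortho, endo and exo. On every path C5-O2 drops to a single bond and C6-C8 rises to a double bond, while C1-C6 and C7-C8 drop to single bonds.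

A drawing tells which bonds must form. It tells nothing of how far each has come at the transition state, or of what barrier each path has. Those are the open questions, along with a third: what goes with the barrier?

By bond order is meant the Wiberg bond order in the IAO basis, by charge the IAO charge, at B3LYP-D3(BJ)/def2-SVP. Take the meta pairing and ask how far each new bond has come. C1-C5 has covered 50% of the way to its product bond order at the transition state of the endo meta path, and C7-O2 has covered 28% of the way to its product bond order. Does the exo form look any different? C1-C5 has covered 50% of the way to its product bond order at the transition state of the exo meta path, and C7-O2 has covered 27% of the way to its product bond order. Now the same question for the ortho pairing. C7-C5 has covered 45% of the way to its product bond order at the transition state of the endo ortho path, and C1-O2 has covered 40% of the way to its product bond order. C7-C5 has covered 42% of the way to its product bond order at the transition state of the exo ortho path, and C1-O2 has covered 38% of the way to its product bond order.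

How high is each barrier, then? All four need one common zero. The setting, unless another is named: electronic energy, ωB97M-V/def2-TZVP//B3LYP-D3(BJ)/def2-SVP, the gas phase, with a barrier measured from the separated molecules. The calculation assigns a barrier on the endo meta path of 21.8 kcal/mol in electronic energy above the separated molecules at ωB97M-V/def2-TZVP//B3LYP-D3(BJ)/def2-SVP in the gas phase. Beside it stands a barrier on the exo meta path of 23.4 kcal/mol in electronic energy above the separated molecules at ωB97M-V/def2-TZVP//B3LYP-D3(BJ)/def2-SVP in the gas phase. Next comes a barrier on the endo ortho path of 24.5 kcal/mol in electronic energy above the separated molecules at ωB97M-V/def2-TZVP//B3LYP-D3(BJ)/def2-SVP in the gas phase. The fourth path has a barrier on the exo ortho path of 24.2 kcal/mol in electronic energy above the separated molecules at ωB97M-V/def2-TZVP//B3LYP-D3(BJ)/def2-SVP in the gas phase. The four span a range of 2.7 kcal/mol between the lowest and the highest value of the barrier in electronic energy above the separated molecules at ωB97M-V/def2-TZVP//B3LYP-D3(BJ)/def2-SVP in the gas phase in the series.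

Set the two meta forms side by side: from the endo meta path to the exo meta path the barrier in electronic energy above the separated molecules at ωB97M-V/def2-TZVP//B3LYP-D3(BJ)/def2-SVP in the gas phase goes up by 1.6 kcal/mol, from 21.8 kcal/mol to 23.4 kcal/mol. The endo meta path is favoured over the exo meta path, of the paths computed. Across the two pairings, the barrier in electronic energy above the separated molecules at ωB97M-V/def2-TZVP//B3LYP-D3(BJ)/def2-SVP in the gas phase on the endo meta path, 21.8 kcal/mol, is lower than that on the endo ortho path, 24.5 kcal/mol.

Where on the path does each transition state stand? The transition state of the endo meta path is early, and the transition state of the exo meta path is early. The transition state of the endo ortho path is central, and the transition state of the exo ortho path is early. Does one new bond stand ahead of its partner on the meta paths? At the transition state of the endo meta path, C1-C5 is further along than C7-O2, and at the transition state of the exo meta path, C1-C5 is further along than C7-O2.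

What of the products? In rising order of the reaction energy in electronic energy between the separate, relaxed molecules of the two sides at ωB97M-V/def2-TZVP//B3LYP-D3(BJ)/def2-SVP in the gas phase: the exo meta path, -35.7 kcal/mol; the endo meta path, -33.4 kcal/mol; the endo ortho path, -30.7 kcal/mol, and the exo ortho path, -30.7 kcal/mol, about the same. Does the reaction energy go along with the barrier here?

Among the four paths, in three of the four pairs that differ in both, the lower barrier in electronic energy above the separated molecules at ωB97M-V/def2-TZVP//B3LYP-D3(BJ)/def2-SVP in the gas phase goes with the lower reaction energy between the separate, relaxed molecules of the two sides, in the other one with the higher.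

Now the charge on O2 at each transition state. The meta pairing shows O2 with a charge of -0.47 e at the transition state of the endo meta path and O2 with a charge of -0.47 e at the transition state of the exo meta path. The ortho pairing shows O2 with a charge of -0.43 e at the transition state of the endo ortho path and O2 with a charge of -0.41 e at the transition state of the exo ortho path. Does the charge on O2 go along with the barrier here?

Among the four paths, in every pair that differs in both, the lower barrier in electronic energy above the separated molecules at ωB97M-V/def2-TZVP//B3LYP-D3(BJ)/def2-SVP in the gas phase goes with the more negative charge on O2 at the transition state; in one further pair the barrier differs though that charge does not.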